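`O=C(C(F)(F)F)/[CH:2]=[CH:7]\[O:9][CH2:1][CH:5]=[CH2:3]`

Two bonds carry this step: C2-C3 forms and O9-C1 breaks. The starting molecule is `O=C(C(F)(F)F)/[CH:2]=[CH:7]\[O:9][CH2:1][CH:5]=[CH2:3]`, in which O9 links the methylene carbon C1 to the alkene carbon C7. On one side of the oxygen stands the allyl group, C1, C5 and C3. On the other side stands the C2-C7 double bond, whose carbon C2 bears the trifluoroacetyl group.

What happens to the four bonds in between? In the drawn structures C7-O9 rises to a double bond and C2-C7 drops to a single bond, which leaves an aldehyde at C7. In the allyl part C1-C5 rises to a double bond and C5-C3 drops to a single bond. The product is `O=C(C(F)(F)F)[C@@H:2]([CH2:3][CH:5]=[CH2:1])[CH:7]=[O:9]`, with the allyl group now attached through C3 to the carbon C2 that lies between the two carbonyl groups.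

What shape does the saddle point take? The reacting atoms C2, C7, O9, C1, C5 and C3 form a ring of six atoms there, and the optimised structure is a boat, with the trifluoroacetyl carbonyl group s-cis to the reacting C2-C7 double bond.

How high is the barrier of this rearrangement, and what does the reaction give back? A convention comes before any energy: the level is B3LYP-D3(BJ)/def2-SVP in the gas phase and the energies are given in electronic energy, unless something else is named; a barrier is counted from the reactant at its lowest located minimum. For the geometry's own level the calculation finds a 29.1 kcal/mol barrier in electronic energy above the reactant at its lowest located minimum at B3LYP-D3(BJ)/def2-SVP in the gas phase. Beside it stands a reaction energy in electronic energy between the separate, relaxed molecules of the two sides at B3LYP-D3(BJ)/def2-SVP in the gas phase that comes to -8.5 kcal/mol.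

What do the other levels say of the same optimised structures? Each of them is a single point on the saddle point and on the minima of both sides. The Pople-type basis set comes next, where going from B3LYP-D3(BJ)/def2-SVP to B3LYP-D3(BJ)/6-31G(d)//B3LYP-D3(BJ)/def2-SVP, in electronic energy in the gas phase, lowers the barrier, counted from the reactant at its lowest located minimum, by 1.3 kcal/mol. The result is a 27.8 kcal/mol barrier in electronic energy above the reactant at its lowest located minimum at B3LYP-D3(BJ)/6-31G(d)//B3LYP-D3(BJ)/def2-SVP in the gas phase, and with it comes a reaction energy in electronic energy between the separate, relaxed molecules of the two sides at B3LYP-D3(BJ)/6-31G(d)//B3LYP-D3(BJ)/def2-SVP in the gas phase that comes to -9.2 kcal/mol.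

And the triple-zeta basis set? Here going from B3LYP-D3(BJ)/def2-SVP to B3LYP-D3(BJ)/def2-TZVP//B3LYP-D3(BJ)/def2-SVP, in electronic energy in the gas phase, lowers the barrier, counted from the reactant at its lowest located minimum, by 1.8 kcal/mol. This single point yields a 27.2 kcal/mol barrier in electronic energy above the reactant at its lowest located minimum at B3LYP-D3(BJ)/def2-TZVP//B3LYP-D3(BJ)/def2-SVP in the gas phase. The two sides are separated by a reaction energy in electronic energy between the separate, relaxed molecules of the two sides at B3LYP-D3(BJ)/def2-TZVP//B3LYP-D3(BJ)/def2-SVP in the gas phase that comes to -10.1 kcal/mol.

What does the remaining level give, the one that keeps the basis set of the geometry? In this case going from B3LYP-D3(BJ)/def2-SVP to ωB97X-D/def2-SVP//B3LYP-D3(BJ)/def2-SVP, in electronic energy in the gas phase, raises the barrier, counted from the reactant at its lowest located minimum, by 6.6 kcal/mol. The computed value is a 35.6 kcal/mol barrier in electronic energy above the reactant at its lowest located minimum at ωB97X-D/def2-SVP//B3LYP-D3(BJ)/def2-SVP in the gas phase. For product against reactant the single points leave a reaction energy in electronic energy between the separate, relaxed molecules of the two sides at ωB97X-D/def2-SVP//B3LYP-D3(BJ)/def2-SVP in the gas phase that comes to -11.5 kcal/mol.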